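How high is the barrier when a ruthenium hydride reduces a ketone that has an epoxide on its neighbouring carbon? The step is drawn here: `CC(=O)OC[C@]12CCCC(C)(C)[C@@H]3[C@H]1[C@@]1(CO1)[C:5](=[O:2])C[C@@H]32.[RuH:3]<-1<-2<-3<-4<-5<-6([N](S(=O)(C)=O)CC[NH2:6]6)<-[cH]6[c]1([cH]2[c]5(C)[cH]3[c]46C)C>>CC(=O)OC[C@]12CCCC(C)(C)[C@@H]3[C@H]1[C@@]1(CO1)[C@@H:5]([OH:2])C[C@@H]32.[Ru:3]<-1<-2<-3<-4<-56(<-[cH]7[c]5([cH]4[c]3(C)[cH]1[c]72C)C)[N](CC[NH:6]6)S(=O)(=O)C`. Both energies and geometries rest on the neural network potential OrbMol v2. The first partner is a polycyclic ketone, with C5 double-bonded to O2 inside a six-membered ring. One neighbour of C5 is the spiro carbon of the epoxide, and the other is a methylene group. The same cage contains a four-membered ring, a seven-membered ring with a carbon bearing two methyl groups, and a quaternary carbon bearing an acetoxymethyl group. The change drawn is a transfer of two hydrogens, one from ruthenium and one from nitrogen, to a carbonyl group. The second partner is the metal complex. At the start Ru3 carries mesitylene and a mesylated ethylenediamine. The diamine forms a five-membered chelate ring with the metal, H3 sits on Ru3 as a hydride, and H6 is one of the hydrogens on N6. As the drawing has it, C5-H3 and O2-H6 form, and Ru3-H3 and N6-H6 break. Together the moving atoms define a six-membered ring: Ru3, H3, C5, O2, H6 and N6. In the product form, C5 is a stereocentre carrying the former H3 and a hydroxyl group, the epoxide and the acetate are untouched, and N6 keeps its other hydrogen while staying on Ru3.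

The drawing leaves questions open. Do the partners stay together? Do both hydrogens travel as one, or does one lead? Is a single saddle point the whole path? The two drawn molecules make up one complex at the start and at the end. Bond lengths at the start and the end are left out, as too few were checked. At the transition state C5-H3 comes to 1.56 Å, and at the transition state Ru3-H3 stands at 1.69 Å. O2-H6 is 1.77 Å in the transition structure, and at the transition state N6-H6 is 1.03 Å. O2-C5 is 1.25 Å in the transition state, and Ru3-N6 is 2.13 Å in the transition structure. The angle Ru3-H3-C5 is 147° at the saddle, and at the saddle point the angle N6-H6-O2 comes to 149°. At this saddle point the hydride is in motion, and the proton is still on nitrogen. A stop on the way, at an ion pair in which only the hydride has moved, is not ruled out by this method, and it would mean a second saddle point.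

OrbMol v2 imitates ωB97M-V/def2-TZVPD, and a small network taught at this level on similar steps corrected its electronic energies. The electronic energies hold no zero-point energy, and a hydrogen moves in this step. Energies are gas-phase electronic energy, counted from the starting minimum. The reduction requires a climb of 17.9 kcal/mol to the saddle point. A single arrangement and conformer of the partners was followed, and a lower one is not ruled out. The second minimum sits 3.7 kcal/mol above the first, and that leaves a barrier that comes to 14.2 kcal/mol for the way back. Only this one step of the cycle was computed.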